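What happens to the atoms of the lactone ring in the step `CN(C)C(=O)[C@@H:4]1[CH2:8][O:1][C:9]1=O>>CN(C)C(=O)[CH:4]=[C:9]=O.[CH2:8]=[O:1]`, and how high is its barrier?

The dimethylamide group sits on C4, joined through its own carbonyl carbon, and C4 also bears one hydrogen; C4 is the one stereocentre of the reactant `CN(C)C(=O)[C@@H:4]1[CH2:8][O:1][C:9]1=O`. Beside C4 in the ring stand C8, a methylene carbon with two hydrogens, and C9, the lactone carbonyl carbon, whose carbonyl oxygen lies outside the ring. The fourth ring member is O1, the ring oxygen, which links C8 to C9. The ring is four-membered and runs C4, C8, O1, C9 and back to C4.

The step drawn here, read from left to right, is a [2+2] cycloreversion of a beta-lactone to a ketene and a carbonyl compound.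

All four bonds of the ring change. Two of them break, C4-C8 and O1-C9, and these two lie opposite each other in the ring. This cuts the ring into two pieces: C4 and C9 stay bonded in one, C8 and O1 in the other. The bonds outside the ring stay as drawn: those of the dimethylamide group with its two methyl groups on nitrogen and its carbonyl oxygen, the bond from that group to C4, the hydrogens on C4 and C8, and the carbonyl oxygen on C9. C4-C9 rises to a double bond in the ketene `CN(C)C(=O)[CH:4]=[C:9]=O`, where C9 now bears two double bonds, one to C4 and one to its oxygen, and C4, bearing the hydrogen and the dimethylamide group, is a stereocentre no longer. C8-O1 rises to a double bond in formaldehyde `[CH2:8]=[O:1]`, where C8 keeps its two hydrogens.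

B3LYP-D3(BJ)/def2-SVP for energies, geometries and harmonic frequencies alike, an ideal gas at 298.15 K and 1 atm; in this class one molecule passes through the saddle point, and barriers count from the reactant at its lowest located minimum.

A Gibbs free energy of activation adds to the electronic barrier the changes in zero-point energy, thermal enthalpy and, times minus the temperature, entropy.

In electronic energy 58.3 kcal/mol, in free energy 54.5 kcal/mol: this reaction's correction comes to -3.8 kcal/mol.

One molecule keeps its translation and nearly all its rotation: the entropy term alone comes to -0.9 kcal/mol.

166 reactions counted for the class: a median correction of -3.4 kcal/mol, four in five between -4.2 kcal/mol and -2.7 kcal/mol; here it lies inside that range.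

What to try on a further reaction of the class: take off 3.4 kcal/mol, allow a margin of 0.8 kcal/mol; at least four cases in five stayed inside that.

What the median correction gives here, 54.9 kcal/mol, misses the computed 54.5 kcal/mol by 0.4 kcal/mol: inside the margin.

How often such an estimate holds was counted on some computed cases of the class; for further cases it may hold less often.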